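`c1(C)c(C)cccc1NC(=O)c1cccc(c1[O-])[N+:7](=O)[O-:9].[CH3:1][Br:6]`

The bonds at issue are O9-C1, which forms, and C1-Br6, which breaks, in the step drawn as `c1(C)c(C)cccc1NC(=O)c1cccc(c1[O-])[N+:7](=O)[O-:9].[CH3:1][Br:6]>>C(c1c([O-])c(ccc1)[N+:7]([O:9][CH3:1])=O)(=O)Nc1c(c(ccc1)C)C.[Br-:6]`. The drawing shows an SN2 attack on an alkyl halide by an anion. In the substrate O9 is one of the two oxygens on N7 and carries a formal negative charge; a second formally negative oxygen stands on the ring, and it bears no methyl group in the product. In the bromomethane C1 holds Br6. In the product C1 is bonded to O9, N7 keeps its formal positive charge, and Br6 stands apart as bromide.

How high is the barrier to this step, and what does that phrase name? One saddle point can carry several numbers, each correct, according to the kind of energy quoted and the zero chosen. Which of them belong to this case, and how do they stand to one another?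

To fix the terms, the zero is the separate molecules, with gas-phase electronic energy, unless said otherwise. Both energies and geometries come from a neural network potential named OrbMol v2. This step carries a 20.6 kcal/mol barrier in electronic energy above the separate molecules. Bare electronic energy is one kind among those the calculation provides; the next is free energy. In the treatment of low modes after Grimme, each vibration's entropy lies between that of a harmonic oscillator and that of a free rotor, the softer the vibration the closer to the rotor, while zero-point energy and enthalpy stay harmonic. The barrier measured from the separate molecules climbs by 12.2 kcal/mol once free energy (low modes after Grimme, 298 K, 1 atm) is used instead of electronic energy. The step then carries a 32.8 kcal/mol barrier in free energy above the separate molecules. The barrier belongs to one starting conformer.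

A second question concerns the zero itself. From where is the barrier counted? Two candidates stand on the reactant side: the two molecules apart, or the pair that they form. The computation returns a 27.2 kcal/mol barrier in electronic energy above the complex of both partners. Counting from the complex of both partners instead of the isolated molecules puts 6.6 kcal/mol on the electronic barrier. For the other kind of energy the same saddle point carries a 29.2 kcal/mol barrier in free energy above the two partners' complex. The potential aims to copy ωB97M-V with def2-TZVPD.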